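The question is which atoms of the two molecules in `CC(=O)[C:8]#[N+:5][O-:2].C[C:7]#[C:6]C#N>>CC(=O)[c:8]1[n:5][o:2][c:6](C#N)[c:7]1C` become bonded, and what stands on each of them. An acetyl group sits on C8 of `CC(=O)[C:8]#[N+:5][O-:2]`, the carbon end of the chain C8, N5, O2, in which N5 carries a formal positive charge and O2 a formal negative charge. In `C[C:7]#[C:6]C#N`, a methyl group sits on C7 and a cyano group on C6, the two ends of a carbon-carbon triple bond.

As drawn, from left to right, this step is a 1,3-dipolar cycloaddition of a nitrile oxide to an alkyne.

The product `CC(=O)[c:8]1[n:5][o:2][c:6](C#N)[c:7]1C` is a single neutral molecule with a five-membered ring of C8, N5, O2, C6 and C7. Two bonds form: C8-C7 joins the acetyl-bearing carbon to the methyl-bearing carbon, and O2-C6 joins the oxygen to the cyano-bearing carbon. No bond breaks as drawn. C8-N5 and C7-C6, both drawn triple in the reactants, are ring bonds in the product. The formal charges on N5 and O2 are absent from the product as drawn. In the ring, C7 stands between C8 and C6, and O2 stands between N5 and C6.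

The geometries come from B3LYP-D3(BJ)/def2-SVP and stay the same at both levels; the comparison is of electronic energies in the gas phase; by reaction energy is meant the difference between the separate, relaxed molecules of the two sides. The reaction energy of this step is -68.8 kcal/mol at B3LYP/def2-SVP, -75.5 kcal/mol at B3LYP-D3(BJ)/def2-SVP, a shift of -6.7 kcal/mol. Among the 231 steps counted for this class, shifts run from -8.5 kcal/mol to -5.4 kcal/mol in eight cases of ten, with a median of -7.0 kcal/mol; among those counted, this step lies inside that span. For a further step of this class, the estimate of the reaction energy at B3LYP-D3(BJ)/def2-SVP is the value at B3LYP/def2-SVP less 7.0 kcal/mol, usually to within 1.6 kcal/mol (how far that span reaches from its median); what the margin covers is the shift's spread among the counted steps, not the error of either level. On this step: -68.8 kcal/mol less 7.0 kcal/mol gives -75.8 kcal/mol; at B3LYP-D3(BJ)/def2-SVP the calculation gives -75.5 kcal/mol; the two values lie 0.3 kcal/mol apart, inside the margin.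

How often such an estimate holds was counted on some computed cases of the class; for further cases it may hold less often.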